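Question: follow the cycloaddition of `[CH2-]/[N+](C)=C\C#N` with `C=CC(N)=O` along its computed path and say where the transition state lies, how high the barrier is, and where each new bond reaches the midpoint of its change.

At the reactant end there are two separate molecules. The ylide, with labels `C/[N+:9]([CH2-:8])=[CH:1]/C#N`, carries a formal negative charge on the methylene carbon C8 and a formal positive charge on N9. N9 also bears a methyl group and is drawn with a double bond to C1, the carbon that holds the cyano group. The alkene, `NC(=O)[CH:2]=[CH2:3]`, has the primary amide group on C2 and a free methylene end at C3. The product, `C[N:9]1[CH2:8][C@@H:2](C(N)=O)[CH2:3][C@@H:1]1C#N`, is a five-membered ring made of N9, C8, C2, C3 and C1. Reading the drawings against each other gives the list of changes. C1-C3 forms. C8-C2 forms. C3-C2 drops to a single bond, and so does N9-C1. The amide group ends up on the ring carbon next to C8, and the cyano group stays on C1 beside the nitrogen. The transition state located for this pairing has the endo shape, with the acrylamide s-cis.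

Three things are open. Where on the path does the transition state lie? How high is the barrier? At which point of the path does each of the two new bonds reach the midpoint of its change?

Two conventions are needed for the answer. For the energies, the level is B3LYP-D3(BJ)/def2-SVP in the gas phase and the energies are given in electronic energy, unless something else is named; a barrier is counted from the complex of the two partners. For the bonds, by bond order is meant the Wiberg bond order in the IAO basis.

Now walk the path from the reactant end, watching the two carbon-carbon contacts between the partners. In the calculation, 2% into the stretch of the path in which the bonds change, the electronic energy at B3LYP-D3(BJ)/def2-SVP in the gas phase stands at 1.0 kcal/mol above the complex of the two partners; C1-C3 is 2.69 Å long (bond order 0.11), C8-C2 is 2.76 Å long (0.08).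

Next comes the top of the profile, and with it the lengths of the two contacts there. As computed, 34% into that stretch the energy stands at 3.5 kcal/mol; C1-C3 is 2.32 Å long (bond order 0.31), C8-C2 is 2.44 Å long (0.25). On its location, the transition state comes at 34% of the stretch of the path in which the bonds change, and judged by how far the bond changes have come, the transition state is early. The path itself has a barrier in electronic energy above the complex of the two partners at B3LYP-D3(BJ)/def2-SVP in the gas phase that comes to 3.5 kcal/mol. A single-point energy on the same geometries gives a barrier in electronic energy above the complex of the two partners at ωB97M-V/def2-TZVP//B3LYP-D3(BJ)/def2-SVP in the gas phase that comes to 4.1 kcal/mol.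

Is there any stop on the way from this point to the ring? By the computed profile, the path runs in one stage.

Now the midpoints of the two new bonds. For one of them, C1-C3 is half changed at 50% of the stretch of the path in which the bonds change. For the other, C8-C2 is half changed at 56% of that stretch.

What remains is the product end, where the two contacts are to be read against the single bonds drawn in the ring. There, 96% into the stretch of the path in which the bonds change, the electronic energy at B3LYP-D3(BJ)/def2-SVP in the gas phase stands at 34.3 kcal/mol below the complex of the two partners; C1-C3 is 1.65 Å long (bond order 0.91), C8-C2 is 1.75 Å long (0.87).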